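`CC[C:7](CC#N)([CH2:3]C)[Se@@:4](C)=[O:5]`

As drawn, four groups sit on C7: an ethyl group, a cyanomethyl group, a second ethyl group whose methylene carbon is C3, and the selenium atom Se4. Se4 bears a methyl group and the doubly bonded oxygen O5. H3 is one of the two hydrogens on C3. The cyano group sits on the methylene carbon attached to C7 and takes no part in the bonds drawn as changing.

The step is written as `CC[C:7](CC#N)([CH2:3]C)[Se@@:4](C)=[O:5]>>CC/[C:7](CC#N)=[CH:3]/C.C[Se:4][OH:5]`.

The step drawn here, read from left to right, is a selenoxide syn elimination.

Read from the two sides of the arrow, H3-O5 forms, H3-C3 breaks and C7-Se4 breaks. C3-C7 rises to a double bond, and Se4-O5 drops to a single bond. Each of the carbons C3 and C7 gives up one atom: C3 parts with H3, C7 parts with Se4. The oxygen O5 takes up H3 and stays on Se4 on both sides of the arrow. The two species on the right are the alkene `C/[CH:3]=[C:7](/CC)CC#N`, in which C3 keeps its methyl group and C7 keeps its ethyl and cyanomethyl groups, and `C[Se:4][OH:5]`, in which Se4 carries its methyl group and O5.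

Two conventions apply from here on. Throughout, unless the sentence names something else, read every energy as electronic energy at B3LYP-D3(BJ)/def2-SVP in the gas phase and every barrier as measured from the minimum at the reactant end of the path. Likewise, the bond orders are of Wiberg's kind, in the IAO basis and the charges are IAO charges.

Take the atoms H3, O5 and Se4 on the way up from the reactant end. The point at 26% of the stretch of the path in which the bonds change has an electronic energy at B3LYP-D3(BJ)/def2-SVP in the gas phase of 9.9 kcal/mol above the minimum at the reactant end of the path, with 1.92 Å for H3-O5 (bond order 0.07), 1.11 Å for H3-C3 (0.86), 2.30 Å for C7-Se4 (0.67).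

Where does the transition state lie? The transition state is reached at 59% of the stretch of the path in which the bonds change.

How far have the bond changes come at that point? Judged by how far the bond changes have come at the transition state, 44% on average (under 40% early, over 60% late), the transition state is central; the per cent of the stretch says where it lies on the way, which is another measure.

How high does the path stand there? The calculation gives a 17.3 kcal/mol barrier in electronic energy above the minimum at the reactant end of the path at B3LYP-D3(BJ)/def2-SVP in the gas phase. Beside it stands a 25.6 kcal/mol barrier in electronic energy above the minimum at the reactant end of the path at ωB97M-V/def2-TZVP//B3LYP-D3(BJ)/def2-SVP in the gas phase.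

Do H3-C3 and H3-O5 change together, or one after the other? Along the path H3-C3 and H3-O5 change together. For these two bonds at the saddle point, at the transition state, H3-C3 and H3-O5 are about equally far along. Along the path the bonds change in one stage.

Past the transition state, the bonds to read are again H3-O5, H3-C3 and C7-Se4. The point at 97% of the stretch of the path in which the bonds change has an electronic energy at B3LYP-D3(BJ)/def2-SVP in the gas phase of 0.6 kcal/mol below the minimum at the reactant end of the path, with 0.99 Å for H3-O5 (bond order 0.80), 1.91 Å for H3-C3 (0.07), 2.86 Å for C7-Se4 (0.07).

The point at 97% of that stretch is not the path's end: its energy stands 8.3 kcal/mol above the minimum at the product end of the path. The step has a reaction energy that comes to -8.9 kcal/mol in electronic energy between the minima at the two ends of the path at B3LYP-D3(BJ)/def2-SVP in the gas phase.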